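Start with the drawing: `FC(F)(F)[C:9]([CH:4]=[C:10]=[O:8])=[O:2].C[C:1](C(F)F)=[O:7]>>C[C@@:1]1(C(F)F)[O:2][C:9](C(F)(F)F)=[CH:4][C:10](=[O:8])[O:7]1`. A trifluoromethyl group sits on C9, the carbonyl carbon that carries O2. C9 is joined to C4, and C4 to the ketene carbon C10, which carries O8. On the other partner, the ketone carbon C1 carries O7, a methyl group and a difluoromethyl group.

The step drawn here, read from left to right, is a [4+2] cycloaddition of an alpha-oxoketene with a carbonyl compound to a 1,3-dioxin-4-one.

Two bonds form, O2-C1 and C10-O7. C9-C4 rises to a double bond, while O2-C9, C4-C10 and C1-O7 each drop to a single bond. The product is a six-membered ring.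

From these structures the forecaster reasoned that the trifluoromethyl group would make the ketene strongly electrophilic and would help O2 carry negative charge. The forecaster reasoned that the difluoromethyl group would weaken O7 as a donor and make C1 more electrophilic. It expected those two effects to cancel in part. For the reaction energy, the forecaster reasoned that two pi bonds would be traded for two carbon-oxygen sigma bonds and a conjugated ester in a ring. That trade should be markedly exothermic, and the fluorinated group on the new quaternary carbon should temper it somewhat.

How high is the climb? Unless something else is named, an energy here is an electronic energy at ωB97M-V/def2-TZVP on geometries from B3LYP-D3(BJ)/def2-SVP in the gas phase, and a barrier is counted from the separated molecules. For this saddle point the calculation arrives at a barrier in electronic energy above the separated molecules at ωB97M-V/def2-TZVP//B3LYP-D3(BJ)/def2-SVP in the gas phase that comes to 3.8 kcal/mol. The blind forecast of 13.0 kcal/mol for the barrier in electronic energy above the separated molecules at ωB97M-V/def2-TZVP//B3LYP-D3(BJ)/def2-SVP in the gas phase lies 9.2 kcal/mol over the calculated value.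

A chemist planning a reaction wants more than that bare electronic figure. The saddle point stays the same while the kind of energy changes, so I walk through the kinds in turn. Next comes a barrier in electronic energy with zero-point energy above the separated molecules at ωB97M-V/def2-TZVP//B3LYP-D3(BJ)/def2-SVP in the gas phase that comes to 5.6 kcal/mol. The enthalpy of activation is the heat needed at constant pressure to go from the separated molecules to the saddle point, with zero-point and thermal motion counted in. That quantity appears as a barrier in enthalpy above the separated molecules at ωB97M-V/def2-TZVP//B3LYP-D3(BJ)/def2-SVP in the gas phase that comes to 4.9 kcal/mol. The list continues with a barrier in free energy (harmonic, 1 atm) above the separated molecules at ωB97M-V/def2-TZVP//B3LYP-D3(BJ)/def2-SVP in the gas phase that comes to 19.3 kcal/mol. Handling the low modes after Grimme brings a barrier in free energy (low modes after Grimme, 1 atm) above the separated molecules at ωB97M-V/def2-TZVP//B3LYP-D3(BJ)/def2-SVP in the gas phase that comes to 19.9 kcal/mol. Moving the standard state brings a barrier in free energy (harmonic, 1 M) above the separated molecules at ωB97M-V/def2-TZVP//B3LYP-D3(BJ)/def2-SVP in the gas phase that comes to 17.4 kcal/mol. Doing both brings a barrier in free energy (low modes after Grimme, 1 M) above the separated molecules at ωB97M-V/def2-TZVP//B3LYP-D3(BJ)/def2-SVP in the gas phase that comes to 18.0 kcal/mol.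

Where does the step lead? The ring product lies past the saddle point, and three reaction energies describe the way there. The path has a reaction energy in electronic energy between the minima at the two ends of the path at ωB97M-V/def2-TZVP//B3LYP-D3(BJ)/def2-SVP in the gas phase that comes to -21.5 kcal/mol. The geometry's own level has a reaction energy in electronic energy between the minima at the two ends of the path at B3LYP-D3(BJ)/def2-SVP in the gas phase that comes to -20.1 kcal/mol. The separate molecules have a reaction energy in electronic energy between the separate, relaxed molecules of the two sides at ωB97M-V/def2-TZVP//B3LYP-D3(BJ)/def2-SVP in the gas phase that comes to -28.9 kcal/mol. The blind forecast of -21.0 kcal/mol for the reaction energy in electronic energy between the separate, relaxed molecules of the two sides at ωB97M-V/def2-TZVP//B3LYP-D3(BJ)/def2-SVP in the gas phase lies 7.9 kcal/mol over the calculated value.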